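The bonds we have to account for stand in the drawing on the board, `CC[C:7]#[N+:1][CH2-:6].C/[CH:4]=[N:8]/C>>CC[C:7]1=[N:1][CH2:6][N:8](C)[C@@H:4]1C`. C7-C4 and C6-N8 form, C7-N1 drops from a triple to a double bond, and C4-N8 drops to a single bond. C6-N1 is drawn as a single bond on both sides, so we leave that one for the calculation to speak on. The step drawn here, read from left to right, is a 1,3-dipolar cycloaddition of a nitrile ylide to an imine. Partner A is `[CH2-:6][N+:1]#[C:7]CC`, which bears N1, C6 and C7, and partner B is `C/[CH:4]=[N:8]/C`, which bears C4 and N8.

Let us look at what sits around the reacting atoms. Partner A carries a formal plus charge on N1 and a formal minus charge on C6, and C6 is a methylene end with two hydrogens. C7, at the far end of partner A, carries an ethyl group. In partner B, C4 carries a methyl group and one hydrogen, and N8 carries a methyl group. The product holds a five-membered ring and has no formal charges.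

That leaves us with some open questions. How many stages does the path have? How far has each new bond come at the saddle point? Which partner gives electrons? How high is the climb, and where does the step end?

We take the path itself to begin with. The path has a single stage, and its saddle point carries a single imaginary frequency of 324i cm-1. Now we look at the geometry of that saddle point, which has lengths of 2.32 Å for C7-C4 and 2.34 Å for C6-N8 at the transition state. For comparison, the finished ring has C7-C4 measuring 1.52 Å at the product end of the path and C6-N8 measuring 1.46 Å.

Distances alone leave us short of a measure of progress, so we turn to bond orders. Here the charges are IAO charges and the bond orders are of Wiberg's kind, in the IAO basis, at B3LYP-D3(BJ)/def2-SVP. The optimised structure has a bond order of 0.28 for C7-C4 at the transition state and a bond order of 0.24 for C6-N8. Inside the partners, the calculation has a bond order of 1.66 for C4-N8 and a bond order of 1.50 for C6-N1. How far has each new bond come? C7-C4 has covered 28% of the way to its product bond order, and C6-N8 has covered 23% of the way to its product bond order. C7-C4 and C6-N8 are about equally far along at the transition state, with a synchronicity of 0.91 at the transition state.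

Where does that put us between the two ends? The two forming bonds have made 26% of their change in bond order on average at the transition state, and the saddle point is early.

Now the electrons. Among the frontier orbitals, the gap from the HOMO of partner A to the LUMO of partner B at B3LYP-D3(BJ)/def2-SVP, 5.4 eV, is smaller than the gap from the HOMO of partner B to the LUMO of partner A at B3LYP-D3(BJ)/def2-SVP, 6.6 eV. At the saddle point itself, partner A has given up 0.13 e of charge at the transition state, and partner B has taken up 0.13 e of charge at the transition state.

That brings us to the energy, and we fix our convention for it: barriers are counted from the separated molecules; unless something else is named they are given in electronic energy, in the gas phase, at M06-2X/def2-TZVP//B3LYP-D3(BJ)/def2-SVP. The step costs a barrier in electronic energy above the separated molecules at M06-2X/def2-TZVP//B3LYP-D3(BJ)/def2-SVP in the gas phase that comes to 7.3 kcal/mol. And where does it end? The calculation closes the step with a reaction energy of -64.7 kcal/mol in electronic energy between the separate, relaxed molecules of the two sides at M06-2X/def2-TZVP//B3LYP-D3(BJ)/def2-SVP in the gas phase.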